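`CC/[CH:7]=[N+:1](/C)[CH2-:2].CC(C)[C:4]#[CH:6]`

The two reactions differ in one group: the substituent on C4 of the alkyne is isopropyl in `C#CC(C)C` and methoxy in `C#COC`. The other reactant, `[CH2-]/[N+](C)=C\CC`, is the same in both. For the isopropyl member the step is drawn as `CC/[CH:7]=[N+:1](/C)[CH2-:2].CC(C)[C:4]#[CH:6]>>CC[C@H:7]1[N:1](C)[CH2:2][C:4](C(C)C)=[CH:6]1`, and the methoxy member carries its group in the same place. Two bonds form, C7-C6 and C2-C4, and the product carries a ring of five atoms. The varied group stands on C4, an atom on which the new bond C2-C4 forms. C6, next to it, is where the new bond C7-C6 forms.

What does this one change do to the barrier? How far does its reach extend: to C2-C4 at the substituted atom alone, or also to C7-C6 at its neighbour? How evenly do the two bonds form in each member, and where does the step end?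

The level is ωB97M-V/def2-TZVP//B3LYP-D3(BJ)/def2-SVP in the gas phase, the energies are given in electronic energy and a barrier is counted from the separated molecules, unless something else is named. For the barrier, from the methoxy member to the isopropyl member the barrier in electronic energy above the separated molecules at ωB97M-V/def2-TZVP//B3LYP-D3(BJ)/def2-SVP in the gas phase goes up by 1.6 kcal/mol, from 1.1 kcal/mol to 2.7 kcal/mol.

Now to the two transition states. Bond orders are Wiberg bond orders in the IAO basis, at B3LYP-D3(BJ)/def2-SVP. In this pair, the transition state is early in both members. How far has C2-C4, the bond at the varied atom, come in each member, and how far have the two forming bonds come on average? The two members are about the same in the mean share of their change in bond order that the two forming bonds have made and the share of its change in bond order that C2-C4 has made, all at the transition state. At the neighbouring atom C6, the bond to examine is C7-C6. Here, the share of its change in bond order that C7-C6 has made at the transition state of the isopropyl member, 19%, is larger than that at the transition state of the methoxy member, 12%. Within each member the two new bonds can then be set against each other: at the transition state of the isopropyl member, C7-C6 and C2-C4 are about equally far along, and C2-C4 and C7-C6 are about equally far along at the transition state of the methoxy member.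

How evenly do the bonds change across the pair? The synchronicity at the transition state of the isopropyl member, 0.99, is larger than that at the transition state of the methoxy member, 0.85.

And where does the step end? The reaction energy in electronic energy between the separate, relaxed molecules of the two sides at ωB97M-V/def2-TZVP//B3LYP-D3(BJ)/def2-SVP in the gas phase for the methoxy member, -96.5 kcal/mol, is lower than that for the isopropyl member, -85.5 kcal/mol.

Turning once more to the barrier, the barrier in electronic energy above the separated molecules at B3LYP-D3(BJ)/def2-SVP in the gas phase for the methoxy member, -1.2 kcal/mol, and that for the isopropyl member, -0.3 kcal/mol, are about the same.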